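`CC(=O)N(C)[C:4]1=[C:9](C(F)(F)F)[N:7](C)[C:8](=[O:6])[C:3]1=O>>CC(=O)N(C)[C:4](/[C:9](C(F)(F)F)=[N:7]/C)=[C:3]=O.[C-:8]#[O+:6]`

`CC(C)O[C:4]1=[C:9](C(F)(F)F)[N:7](C)[C:8](=[O:6])[C:3]1=O>>CC(C)O[C:4](/[C:9](C(F)(F)F)=[N:7]/C)=[C:3]=O.[C-:8]#[O+:6]`

Read from left to right, both reactions drawn here are of one class: each is a loss of carbon monoxide from a pyrrole-2,3-dione to an imidoylketene.

What stays the same in the acetyl(methyl)amino member and the isopropoxy member is the whole reacting core. Each reactant is a five-membered ring; going round it: C3, C4, C9, N7, C8. C3 and C8 are ring carbonyl carbons bonded to each other, with O6 on C8. N7 carries a methyl group, C9 carries a trifluoromethyl group, and C4-C9 is the ring's carbon-carbon double bond.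

Bonds as drawn: N7-C8 and C8-C3 break, and no new bond forms between atoms that were apart. That takes C8 out of the ring, with O6 still on it and C8-O6 rising to a triple bond, as carbon monoxide, and leaves an open chain. Along that chain, N7-C9 rises to a double bond, with the methyl group still on N7. C3-C4 rises to a double bond too, and C3 keeps its oxygen, which makes it the ketene carbon. C4-C9 drops to a single bond. So each member gives two product molecules: carbon monoxide and the imidoylketene.

The one changed group sits on C4. It is bound through nitrogen in the acetyl(methyl)amino member and through oxygen in the isopropoxy member. C4 keeps the same three neighbours throughout, and the group stays on it in the imidoylketene. C4 is bonded directly to C3, one of the two atoms whose bond to C8 or N7 partners breaks at C8.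

One set of geometries, from B3LYP-D3(BJ)/def2-SVP, serves both kinds of energy, and the harmonic frequencies come from there too; which barrier is the lower is said only for gaps over 1.0 kcal/mol; the level and the medium stay the same throughout: B3LYP-D3(BJ)/def2-SVP, in the gas phase; both members' barriers are counted from the reactant at its lowest located minimum; a free energy here means 298.15 K and an ideal gas at 1 atm for every molecule.

In electronic energy the barrier is 49.8 kcal/mol for the acetyl(methyl)amino member and 52.8 kcal/mol for the isopropoxy member; the acetyl(methyl)amino member's is the lower by 3.0 kcal/mol.

The barriers in free energy are 44.5 kcal/mol for the acetyl(methyl)amino member and 48.4 kcal/mol for the isopropoxy member; the gap is 3.9 kcal/mol, and the lower barrier is the acetyl(methyl)amino member's.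

The acetyl(methyl)amino member's barrier moves by -5.3 kcal/mol from electronic energy to free energy, the isopropoxy member's by -4.4 kcal/mol; with its sign, as the isopropoxy member's barrier less the acetyl(methyl)amino member's, the gap reads +3.0 kcal/mol and then +3.9 kcal/mol: a move of 0.9 kcal/mol.

Among 218 counted pairs that 155 reactions of the class form, a gap moves by 0.3 kcal/mol in the median where a barrier moves by 4.6 kcal/mol (sizes alone), and by 0.7 kcal/mol or less in eight pairs of ten; where the gap is called in electronic energy, in 152 pairs, the order holds in free energy in 146, turns in none and is too close to call in 6; the count takes in this pair too.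

As for a further pair of this class, the gap in free energy is usually found within 0.7 kcal/mol of the gap in electronic energy; the barriers themselves move at least twice as far: 4.6 kcal/mol in the median against 0.3 kcal/mol; what is counted is what the change of the kind of energy does to a pair's gap, not the error of the harmonic treatment.

Worked on this pair: a move of 0.9 kcal/mol, beyond the allowance of 0.7 kcal/mol; the acetyl(methyl)amino member has the lower barrier in electronic energy and in free energy alike: the order holds.

How often such an estimate holds was counted on some computed cases of the class; for further cases it may hold less often.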